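Bonds to make and break in `C[C:7]1=[CH:3][CH2:6][S:5](=O)(=O)[C@H:4]1C>>C/[C:7]([CH:3]=[CH2:6])=[CH:4]/C.O=[S:5]=O`: C6-S5 and C4-S5 break, C6-C3 rises to a double bond, C7-C4 rises to a double bond, and C3-C7 drops to a single bond. Two bonds break and none appears between atoms that were unbonded at the start; everything made is extra order on carbon-carbon links already present.

Now the structure, atom by atom. The reactant `C[C:7]1=[CH:3][CH2:6][S:5](=O)(=O)[C@H:4]1C` is a five-membered ring running S5, C4, C7, C3, C6 and back to S5. S5 is a sulfone sulfur with two doubly bonded oxygens, and neither of its bonds to oxygen is on the list of changes. C7 carries a methyl group and holds the ring double bond to C3, which bears one hydrogen. C6 is a plain methylene. C4 carries a methyl group and one hydrogen and is the stereocentre of the ring.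

Both bonds to carbon at S5 lie in the ring, so cutting them takes the sulfur out with its two oxygens as `O=[S:5]=O`. S5 then has two neighbours in place of four. What stays behind is the open chain C6, C3, C7, C4 with its two methyl groups, six carbons in all: the diene `[CH2:6]=[CH:3]/[C:7](C)=[CH:4]\C`. The double bond in the middle of that chain as drawn in the ring gives way to two at its ends. One molecule goes in and two come out. The stereocentre at C4 is gone in the diene, and C7-C4 is drawn with a defined geometry: the methyl group on C4 and the vinyl arm on C7 stand on the same side.

How high is the saddle point on the way from the ring to these two fragments?

No structure was relaxed in a solvent: each number there rests on single points at the gas-phase geometries and is set against the gas phase; energies are electronic, at B3LYP-D3(BJ)/def2-SVP, the barrier counted from the minimum at the reactant end of the path; 0.5 kcal/mol or less counts as about the same. For this extrusion of sulfur dioxide from the ring, the calculation finds a barrier of 23.7 kcal/mol in the gas phase. With the conductor-like model, acetonitrile raises the barrier by 1.3 kcal/mol; toluene raises it by 0.8 kcal/mol. With SMD, acetonitrile raises the barrier by 1.3 kcal/mol; toluene raises it by 0.7 kcal/mol. Which of the two continuum models is used, the conductor-like one or SMD, moves the barrier by no more than 0.5 kcal/mol for either solvent. The charges are IAO charges. The labelled atoms are the ring atoms as drawn, S5, C4, C7, C3 and C6: C6-S5 and C4-S5 break, C6-C3 and C7-C4 rise to double bonds, and C3-C7 drops to a single bond. The labelled atoms bear 0.63 e less charge, whatever its sign, at the transition state than at the reactant end of the path. In every 100 steps computed alike whose labelled atoms bear over 0.10 e less charge, signs aside, at the transition state, acetonitrile in the conductor-like model lowers the barrier in 31, raises it in 33 and leaves it about the same in 36: this step belongs to the 33 with the higher barrier; in SMD acetonitrile raises this step's barrier. B3LYP-D3(BJ)/def2-SVP puts this step's gas-phase barrier too low: on the same geometries ωB97M-V/def2-TZVP gives 38.5 kcal/mol.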